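`CC[C:6](C(=[OH+])/[CH:3]=[CH:7]/C)=[CH2:9]`

An ethyl group sits on C6 and a methyl group on C7 in the cation that enters this step, `CC[C:6](C(=[OH+])/[CH:3]=[CH:7]/C)=[CH2:9]>>CC[C+:6]1C(O)=[CH:3][C@H:7](C)[CH2:9]1`. As drawn, from left to right, this step is a Nazarov cyclisation. The reactant is a ketone protonated at oxygen: the oxygen carries one hydrogen and the formal positive charge, and a double bond joins it to a carbon that has no label. That carbonyl carbon has two alkenyl arms. One arm begins at C6, which bears the ethyl group and is joined by a double bond to C9, a terminal methylene carbon. The other arm begins at C3, a carbon with one hydrogen, joined by a double bond to C7, which has one hydrogen and the methyl group; this double bond is drawn trans. C9, C6, the carbonyl carbon, C3 and C7 make up a chain of five carbons, with C9 and C7 as its two ends. The end at C9 has hydrogens alone, and the end at C7 has the methyl group. In this step the new bond C9-C7 forms. C9-C6 drops to a single bond, and C3-C7 drops to a single bond. The product has a new five-membered carbocycle, closed by C9-C7, in which the former carbonyl carbon bears a hydroxyl group and a new double bond to C3. C7 is now a stereocentre, and the formal positive charge stands on C6, which keeps the ethyl group. Barriers from the reactant at its lowest located minimum, in electronic energy, in the gas phase, on geometries optimised at B3LYP-D3(BJ)/def2-SVP. At B3LYP-D3(BJ)/def2-SVP this step's barrier is 16.6 kcal/mol, at B3LYP-D3(BJ)/def2-TZVP 16.4 kcal/mol: a move by -0.2 kcal/mol. The 133 steps of its class computed alike show -0.4 kcal/mol in the median for that change, eight of ten between -1.4 kcal/mol and +0.2 kcal/mol: this step lies inside that span. The class's median move, -0.4 kcal/mol, is small: what counts on a next step of this class computed alike is the allowance: the barrier at B3LYP-D3(BJ)/def2-SVP with the median added came within 1.0 kcal/mol of the barrier at B3LYP-D3(BJ)/def2-TZVP in eight of ten or more of these steps. This step's own sum, 16.2 kcal/mol, misses its barrier at B3LYP-D3(BJ)/def2-TZVP by 0.2 kcal/mol: within the allowance; with nothing added the two barriers lie 0.2 kcal/mol apart; this step is itself among the 133 steps counted.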